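A: Start from the two rings as drawn, `N[c:4]1[n:7][n:3][o:9][n:2]1` and `O[c:4]1[n:7][n:3][o:9][n:2]1`. Each is a ring of five atoms: C4 is joined to N7 and N2, N7 to N3, N3 to O9, O9 to N2. The only thing that varies is the group on C4, an amino group in one member and a hydroxy group in the other.

B: And where does that group sit relative to the reacting atoms?

A: Directly on one of them. C4-N7 breaks, and O9-N3 breaks in the same step. N3 and N7 leave as `N#N`, while C4, N2 and O9 remain as `NC#[N+][O-]` or `[O-][N+]#CO`.

B: What would one expect from the structures alone?

A: The forecaster reasoned that C4 would become short of electrons as its link to N7 stretches. It reasoned that the amino nitrogen should give its lone pair to C4 more willingly than the hydroxy oxygen would. It thought the hydroxy hydrogen might also lean toward N7 in the starting ring, a small help that would vanish as N7 departs. The forecaster expected the amino member to have the lower barrier, and it expected the gap to stay small since both groups should donate.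

B: The convention for energies, please.

A: Here it is: unless something else is named, an energy here is an electronic energy at ωB97M-V/def2-TZVP on geometries from B3LYP-D3(BJ)/def2-SVP in the gas phase, and a barrier is counted from the minimum at the reactant end of the path. On the order of the two members, the blind forecast that the amino member would have the lower barrier holds: the barrier in electronic energy above the minimum at the reactant end of the path at ωB97M-V/def2-TZVP//B3LYP-D3(BJ)/def2-SVP in the gas phase for the amino member, 22.0 kcal/mol, is lower than that for the hydroxy member, 25.5 kcal/mol.

B: And the size of the difference?

A: The barrier in electronic energy above the minimum at the reactant end of the path at ωB97M-V/def2-TZVP//B3LYP-D3(BJ)/def2-SVP in the gas phase of the hydroxy member lies 3.5 kcal/mol above that of the amino member. The blind forecast of 2.5 kcal/mol for the gap by which the amino member would lie below the other, both barriers taken in electronic energy above the minimum at the reactant end of the path at ωB97M-V/def2-TZVP//B3LYP-D3(BJ)/def2-SVP in the gas phase, came out 1.0 kcal/mol too small, which counts as a hit.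

B: Now the transition states. What do bond order and charge mean here?

A: In what comes next, bond orders are Wiberg bond orders in the IAO basis and charges are IAO charges, at B3LYP-D3(BJ)/def2-SVP. In both members the reacting atoms form a ring of five atoms there. For the two breaking bonds, the mean share of their change in bond order that the two breaking bonds have made at the transition state of the hydroxy member, 66%, is larger than that at the transition state of the amino member, 59%.

B: How does that place each saddle point on its path?

A: By the computed progress, the transition state of the amino member is central, and the transition state of the hydroxy member is late.

B: How evenly do the bonds change?

A: The optimised structures say that the synchronicity at the transition state of the amino member, 0.81, is smaller than that at the transition state of the hydroxy member, 0.87.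

B: The group stands on C4. What charge sits there?

A: In the calculation, the charge on C4 at the transition state of the hydroxy member, 0.24 e, is more positive than that at the transition state of the amino member, 0.15 e.

B: And the other reacting atoms?

A: There the two members are about the same in the charge on O9, the charge on N3 and the charge on N7, all at the transition state.

B: Where does each step end?

A: At the far end of the path, the reaction energy in electronic energy between the minima at the two ends of the path at ωB97M-V/def2-TZVP//B3LYP-D3(BJ)/def2-SVP in the gas phase for the hydroxy member, 2.5 kcal/mol, is higher than that for the amino member, -4.3 kcal/mol.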